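On any scheme I start with what sits on the atoms that react: `Fc1ccc(-c2cc[n:1]cc2)cc1.C[C:6](=[O:4])[O:5][OH:9]>>Fc1ccc(-c2cc[n+:1]([O-:9])cc2)cc1.C[C:6]([OH:4])=[O:5]`.

As drawn, from left to right, this step is an oxidation of a pyridine at nitrogen to its N-oxide by a peracid.

The pyridine `Fc1ccc(-c2cc[n:1]cc2)cc1` is a six-membered ring with one nitrogen, N1. That nitrogen is bonded to two ring carbons, and nothing else sits on it. Both ring carbons next to N1 bear a hydrogen, and the one substituent on the ring is a fluorophenyl group on the carbon para to N1, with its fluorine para to the bond joining the two rings. The peracid `C[C:6](=[O:4])[O:5][OH:9]` is peracetic acid: a methyl group on the carbonyl carbon C6, the carbonyl oxygen O4 double-bonded to C6, and a chain running from C6 through O5 to O9, which ends in the hydrogen H9.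

On the product side stand the N-oxide `[O-:9][n+:1]1ccc(-c2ccc(F)cc2)cc1` and acetic acid `C[C:6](=[O:5])[OH:4]`. Two bonds are new: N1-O9 forms, and H9-O4 forms. Two bonds are gone: O9-H9 breaks, and O9-O5 breaks. O9 passes from O5 to N1, where it carries a formal negative charge beside the formal positive charge on N1. H9 passes from O9 to O4, and O4 is now the hydroxyl oxygen of the acid. At C6 the two oxygens swap roles: O5-C6 rises to a double bond, with O5 as the carbonyl oxygen of acetic acid, and C6-O4 drops to a single bond.

The geometries come from B3LYP-D3(BJ)/def2-SVP and stay the same at both levels; a reaction energy is the difference between the separate, relaxed molecules of the two sides; electronic energies in the gas phase are used throughout.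

This step's reaction energy reads -26.0 kcal/mol at B3LYP-D3(BJ)/def2-SVP and -25.0 kcal/mol at B3LYP-D3(BJ)/def2-TZVP: a shift of +1.0 kcal/mol.

Over 58 counted steps of this class, the shift has its median at +0.9 kcal/mol; +0.8 kcal/mol to +1.5 kcal/mol holds eight of ten; this step, one of those counted, lies inside that span.

Given a further step of the class, the reaction energy at B3LYP-D3(BJ)/def2-TZVP is estimated as the one at B3LYP-D3(BJ)/def2-SVP plus 0.9 kcal/mol; the margin is 0.6 kcal/mol, as far as that span reaches from the median; the margin tells how well the one level can stand in for the other in this class, not how accurate either is.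

Applied to this step, the rule turns -26.0 kcal/mol into -25.1 kcal/mol (plus 0.9 kcal/mol), against -25.0 kcal/mol at B3LYP-D3(BJ)/def2-TZVP, 0.1 kcal/mol away, inside the margin.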